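The structures first. The diene `[CH2:7]=[CH:3]/[CH:8]=[CH:4]/S(=O)(=O)c1ccccc1` is a chain of four carbons, C4, C8, C3 and C7, with one double bond drawn between C4 and C8 and another between C3 and C7. A phenylsulfonyl group sits on C4, attached through sulfur, and C4 also carries one hydrogen. The far end of the chain, C7, is a plain methylene end. The partner `[CH:1]#[C:9]C#N` has only two alkyne carbons: C9 bears the cyano group and C1 bears a hydrogen. The reaction as drawn is `O=S(=O)(c1ccccc1)/[CH:4]=[CH:8]/[CH:3]=[CH2:7].N#C[C:9]#[CH:1]>>N#C[C:9]1=[CH:1][C@@H:4](S(=O)(=O)c2ccccc2)[CH:8]=[CH:3][CH2:7]1`. The step drawn here, read from left to right, is a Diels-Alder reaction with an alkyne as the dienophile. Two bonds form, C7-C9 and C4-C1, and they close a ring of six carbon atoms in the product. C3-C8 rises to a double bond, C7-C3 and C8-C4 each drop to a single bond, and C1-C9 drops from a triple to a double bond. At the transition state the reacting atoms form a ring of six atoms.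

The drawing leaves several questions open. How high is the barrier of this one saddle point, and does it have one value at all? How does that value respond to a change of method, and to a solvent model around the molecules? Where does the step end in energy? Any number for the barrier needs a convention beside it. The setting, unless another is named: electronic energy, ωB97M-V/def2-TZVP//B3LYP-D3(BJ)/def2-SVP, the gas phase, with a barrier measured from the separated molecules. The calculation assigns this saddle point a barrier of 18.1 kcal/mol above the separated molecules, in electronic energy at ωB97M-V/def2-TZVP//B3LYP-D3(BJ)/def2-SVP in the gas phase.

Other methods can now be applied to the same structures. Side by side, with the saddle point and the minima on both sides kept as optimised at B3LYP-D3(BJ)/def2-SVP, the barrier in electronic energy above the separated molecules in the gas phase comes to 10.8 kcal/mol at B3LYP-D3(BJ)/def2-SVP, 19.8 kcal/mol at B3LYP/6-31G(d), 12.3 kcal/mol at PBE0-D3(BJ)/def2-TZVP, 19.5 kcal/mol at ωB97X-D/def2-TZVP and 18.1 kcal/mol at ωB97M-V/def2-TZVP. These values all belong to one and the same saddle point. What does each change of method do when counted from the level of the geometry itself? In electronic energy in the gas phase, the change from B3LYP-D3(BJ)/def2-SVP to B3LYP/6-31G(d)//B3LYP-D3(BJ)/def2-SVP raises the barrier, counted from the separated molecules, by 9.0 kcal/mol. Next, in electronic energy in the gas phase, the change from B3LYP-D3(BJ)/def2-SVP to PBE0-D3(BJ)/def2-TZVP//B3LYP-D3(BJ)/def2-SVP raises the barrier, counted from the separated molecules, by 1.5 kcal/mol. In the same comparison, in electronic energy in the gas phase, the change from B3LYP-D3(BJ)/def2-SVP to ωB97X-D/def2-TZVP//B3LYP-D3(BJ)/def2-SVP raises the barrier, counted from the separated molecules, by 8.7 kcal/mol.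

The surrounding medium comes last, with two continuum models for each of two solvents. For the first solvent, at B3LYP-D3(BJ)/def2-SVP, in electronic energy, a conductor-like polarizable continuum model of acetonitrile in place of the gas phase raises the barrier, counted from the separated molecules, by 1.6 kcal/mol. With its second model, at B3LYP-D3(BJ)/def2-SVP, in electronic energy, the SMD (solvation model based on density) continuum model of acetonitrile in place of the gas phase moves the barrier, counted from the separated molecules, by 0.8 kcal/mol: the two values count as about the same. For the second solvent, at B3LYP-D3(BJ)/def2-SVP, in electronic energy, a conductor-like polarizable continuum model of toluene in place of the gas phase moves the barrier, counted from the separated molecules, by 0.9 kcal/mol: the two values count as about the same. With its second model, at B3LYP-D3(BJ)/def2-SVP, in electronic energy, the SMD (solvation model based on density) continuum model of toluene in place of the gas phase moves the barrier, counted from the separated molecules, by 0.6 kcal/mol: the two values count as about the same.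

The path leads on to the ring `N#CC1=C[C@@H](S(=O)(=O)c2ccccc2)C=CC1`. The step has a reaction energy that comes to -63.3 kcal/mol between the minima at the two ends of the path, in electronic energy at B3LYP-D3(BJ)/def2-SVP in the gas phase. It also has a reaction energy that comes to -63.9 kcal/mol between the minima at the two ends of the path, in electronic energy at ωB97M-V/def2-TZVP//B3LYP-D3(BJ)/def2-SVP in the gas phase.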